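Take the reaction as drawn, `c1cc([C:3](COC/[CH:1]=[CH:4]/[CH:2]=[CH2:8])=[CH2:9])ccn1>>c1cc([C@@:3]23COC[C@@H:1]2[CH:4]=[CH:2][CH2:8][CH2:9]3)ccn1`, and look at what sits on the reacting atoms. What do you see at C3? It carries a pyridine ring and one methylene of an ether chain, and its double bond runs to C9, a bare methylene end. The chain goes methylene, oxygen, methylene and ends on C1. C1 has a double bond to C4, C4 is joined to C2 by a single bond, and C2 has a double bond to C8, the other bare methylene end. So C8 and C9 carry no substituent, while C1 and C3 each carry the chain.

Which bonds must change? C8-C9 forms and C1-C3 forms. As drawn, C2-C4 rises to a double bond, while C8-C2, C4-C1 and C9-C3 each drop to a single bond. The product as drawn holds a six-membered carbon ring fused to a five-membered ring that contains the oxygen.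

As drawn, from left to right, this step is an intramolecular Diels-Alder reaction.

From these structures one would expect both new bonds to form in a single transition state, with the path running in one stage. The forecaster reasoned that the pyridine ring would pull electron density from the alkene, and that C9 would become the electrophilic end. It reasoned that C8 would be the nucleophilic end. It thought two unsubstituted ends should meet easily, and that C8-C9 would change before C1-C3 for that reason. The forecaster judged that the alkene would have no strong activating group. It thought the short chain would cost something to close, and that this should offset the help of the tether. The barrier was expected to reflect both points. The transition state should sit centrally between reactant and product.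

To walk the path, you need two conventions. Barriers are counted from the minimum at the reactant end of the path; unless something else is named they are given in electronic energy, in the gas phase, at B3LYP-D3(BJ)/def2-SVP. By bond order is meant the Wiberg bond order in the IAO basis.

Take C8-C9 and C1-C3 as your markers: at 25% of the stretch of the path in which the bonds change the electronic energy at B3LYP-D3(BJ)/def2-SVP in the gas phase is 14.3 kcal/mol above the minimum at the reactant end of the path, with C8-C9 at 2.38 Å (bond order 0.19), C1-C3 at 2.57 Å (0.10).

How high is the top of the climb? The calculation gives a barrier in electronic energy above the minimum at the reactant end of the path at B3LYP-D3(BJ)/def2-SVP in the gas phase that comes to 17.3 kcal/mol. Beside it stands a barrier in electronic energy above the minimum at the reactant end of the path at ωB97M-V/def2-TZVP//B3LYP-D3(BJ)/def2-SVP in the gas phase that comes to 22.6 kcal/mol. The blind forecast of 24.0 kcal/mol for the barrier in electronic energy above the minimum at the reactant end of the path at B3LYP-D3(BJ)/def2-SVP in the gas phase lies 6.7 kcal/mol over the calculated value.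

Where does the transition state lie? The transition state lies at 42% of the stretch of the path in which the bonds change. The blind forecast that the transition state would be central does not hold: judged by how far the bond changes have come, the transition state is early.

And C8-C9 and C1-C3, do they change together or one after the other? The forecast that C8-C9 would change before C1-C3 along the path has the numbers leaning in its favour: they put C8-C9 ahead, though not by enough on every measure for a firm call. C8-C9 reaches half of its change at 45% of the stretch of the path in which the bonds change, and C1-C3 reaches half of its change at 60% of that stretch.

How many stages does the path run in? The blind forecast that the path would run in one stage holds: along the path the bonds change in one stage.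

Beyond the transition state, look at C8-C9 and C1-C3 again: at 73% of the stretch of the path in which the bonds change the electronic energy at B3LYP-D3(BJ)/def2-SVP in the gas phase is 1.5 kcal/mol below the minimum at the reactant end of the path, with C8-C9 at 1.67 Å (bond order 0.92), C1-C3 at 2.12 Å (0.64).

The point at 73% of that stretch is not the path's end: its energy stands 32.1 kcal/mol above the minimum at the product end of the path. For the whole step, the calculation has a reaction energy of -33.6 kcal/mol in electronic energy between the minima at the two ends of the path at B3LYP-D3(BJ)/def2-SVP in the gas phase.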